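The methoxymethyl member: `O=[C:7]=[CH2:6].COC[C:3]#[CH:5]>>COC[C:3]1=[CH:5][CH2:6][C:7]1=O`

The cyano member: `O=[C:7]=[CH2:6].N#C[C:3]#[CH:5]>>N#C[C:3]1=[CH:5][CH2:6][C:7]1=O`

Read from left to right, both reactions drawn here are of one class: each is a [2+2] cycloaddition of a ketene with an alkyne to a cyclobutenone.

Same in both: the ketene `[CH2:6]=[C:7]=O`, with methylene carbon C6 double-bonded to carbonyl carbon C7, meets a terminal alkyne whose triple bond is C3-C5, with the hydrogen on C5. C6-C5 and C7-C3 are the two new bonds in each reaction. C6-C7 drops to a single bond and C3-C5 drops to a double bond; no bond breaks outright. The one change is the group on C3: a methoxymethyl group in the methoxymethyl member, a cyano group in the cyano member. That group sits directly on a reacting atom, one that gains a bond. The products are the cyclobutenones `COC[C:3]1=[CH:5][CH2:6][C:7]1=O` and `N#C[C:3]1=[CH:5][CH2:6][C:7]1=O`. Each has a four-membered ring. Going round it: C3, C5, C6, C7, with the ketone at C7 and a methylene at C6.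

A gap is called only where it is larger than 1.0 kcal/mol; electronic energy and the level B3LYP-D3(BJ)/def2-SVP apply to every barrier here; each structure is the one optimised in the gas phase, with the solvent model added by a single-point calculation; the zero of both barriers is the separated molecules. In the gas phase one finds a barrier of 23.4 kcal/mol for the methoxymethyl member and of 30.6 kcal/mol for the cyano member; the gap is 7.2 kcal/mol, and the lower barrier is the methoxymethyl member's. For the methoxymethyl member the barrier in a conductor-like polarizable continuum model of toluene is 22.7 kcal/mol, for the cyano member it is 30.5 kcal/mol: the methoxymethyl member has the lower barrier, by 7.8 kcal/mol. Set against the gas phase, the conductor-like model of toluene moves the methoxymethyl member's barrier by -0.7 kcal/mol and the cyano member's by -0.1 kcal/mol; the gap, the cyano member's barrier less the methoxymethyl member's, goes from +7.2 kcal/mol to +7.8 kcal/mol: a move of 0.6 kcal/mol. Among 71 counted pairs that 65 reactions of the class form, a gap moves by 0.3 kcal/mol in the median where a barrier moves by 0.8 kcal/mol (sizes alone), and by 0.8 kcal/mol or less in eight pairs of ten; where the gap is called in the gas phase, in 60 pairs, the order holds in the conductor-like model of toluene in 58, turns in none and is too close to call in 2; the class's count takes in this pair too. If a further pair of this class is in question, what the gap is in the gas phase serves as the estimate in the conductor-like model of toluene, and eight of ten stay within 0.8 kcal/mol of that; the barriers themselves move at least twice as far: 0.8 kcal/mol in the median against 0.3 kcal/mol; what is counted is what the change of medium does to a pair's gap, not the error of the continuum model. Worked on this pair: a move of 0.6 kcal/mol, within the allowance of 0.8 kcal/mol; the pair's order holds: the methoxymethyl member has the lower barrier in the gas phase and in the conductor-like model of toluene.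

How often such an estimate holds was counted on some computed cases of the class; for further cases it may hold less often.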